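Two groups sit on the reacting atoms in the reaction as drawn, `CO/[CH:8]=[CH:2]/[CH:1]=[CH2:6].N#C[C:4]#[CH:7]>>CO[C@@H:8]1[CH:2]=[CH:1][CH2:6][C:4](C#N)=[CH:7]1`: a methoxy group on C8 and a cyano group on C4. As drawn, from left to right, this step is a Diels-Alder reaction with an alkyne as the dienophile.

One reactant, `[CH2:6]=[CH:1]/[CH:2]=[CH:8]/OC`, is a chain of four carbons with two carbon-carbon double bonds, C8-C2 and C1-C6, linked by the single bond C1-C2. Its two ends are the carbons that react. C8 bears the methoxy group, attached through oxygen, and one hydrogen; C6 is an unsubstituted methylene end. The inner carbons C2 and C1 each bear one hydrogen. The other reactant, `[CH:7]#[C:4]C#N`, has a carbon-carbon triple bond, C4-C7, with the cyano group on C4 and one hydrogen on C7. The triple bond of the cyano group lies outside the labelled atoms and stays as drawn, and the methoxy group likewise stays intact.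

The labels set the pairing of the ends. The methylene end C6 meets the carbon that bears the cyano group, and C8, which bears the methoxy group, meets the carbon that bears hydrogen. Two bonds form: C6-C4 and C8-C7. Within the chain, C1-C2 rises to a double bond, C6-C1 drops to a single bond and C2-C8 drops to a single bond. C4-C7 drops to a double bond.

New in the product `CO[C@@H:8]1[CH:2]=[CH:1][CH2:6][C:4](C#N)=[CH:7]1` is a six-membered carbon ring holding two double bonds, which are separated on each side by one saturated carbon, C8 or C6. C8 is now a stereocentre, drawn in one configuration, and C7 stands between the carbon that bears the methoxy group and the carbon that bears the cyano group.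

In this class two molecules meet at the saddle point; level, geometries and harmonic frequencies: B3LYP-D3(BJ)/def2-SVP, gas phase; both barriers count from the separated molecules. Added here is the change in zero-point energy, the energy that a molecule's vibrations keep even at absolute zero. This reaction's barrier: 14.1 kcal/mol in electronic energy, 15.1 kcal/mol with zero-point energy; the correction is +1.0 kcal/mol. In the 78 reactions counted for this class the median correction is +1.0 kcal/mol, four in five from +0.6 kcal/mol to +1.2 kcal/mol. Adding 1.0 kcal/mol to the electronic barrier of each of these reactions gave the one with zero-point energy to within 0.4 kcal/mol in at least four cases in five: the margin to keep. For this reaction the sum is 15.1 kcal/mol, the computed barrier 15.1 kcal/mol: a gap of 0.0 kcal/mol, inside the margin.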